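Bonds to make and break in `C[C:7](=[O:8])[N:2](CC#N)[SiH3:3]>>C/[C:7]([O:8][SiH3:3])=[N:2]\CC#N`: Si3-O8 forms and Si3-N2 breaks. As drawn, from left to right, this step is a 1,3-shift of a silyl group from nitrogen to oxygen.

Start with the reactant, `C[C:7](=[O:8])[N:2](CC#N)[SiH3:3]`, and go round the reacting atoms one at a time. C7 is the carbonyl carbon of an acetyl group: it bears a methyl group, a double bond to O8 and a single bond to N2, and that makes this molecule an amide. N2 has three single bonds and carries no hydrogen. One goes to C7, one to Si3, and one to the methylene carbon of a cyanomethyl group. Si3 is the silicon of the silyl group, and its four neighbours are three hydrogens and N2. O8 is a terminal oxygen, bonded to C7 alone.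

Now the other two bonds on the list, both inside the chain N2, C7, O8. N2-C7 rises to a double bond. C7-O8 drops to a single bond. Four atoms carry all the changes: Si3, N2, C7 and O8. As drawn, the three hydrogens on silicon stay in place. The methyl group on C7 stays as it is too, and so does the whole cyanomethyl group, with its methylene carbon and its cyano group.

What is new in the product, `C/[C:7](=[N:2]\CC#N)[O:8][SiH3:3]`: O8 now bears the silyl group, C7 now has its double bond to nitrogen, and N2 now has two neighbours, C7 and the methylene carbon.

Both barriers count from the reactant at its lowest located minimum, at B3LYP-D3(BJ)/def2-SVP in the gas phase, with geometries and harmonic frequencies of that level; in this class one molecule passes through the saddle point. Added here is the change in zero-point energy, the energy that a molecule's vibrations keep even at absolute zero. The barrier goes from 14.0 kcal/mol in electronic energy to 13.4 kcal/mol with zero-point energy: by -0.6 kcal/mol. Four in five of 104 counted reactions of the class show a correction from -0.8 kcal/mol to -0.3 kcal/mol, median -0.5 kcal/mol. What to try on a further reaction of the class: take off 0.5 kcal/mol, allow a margin of 0.3 kcal/mol; at least four cases in five stayed inside that. 14.0 kcal/mol less 0.5 kcal/mol leaves 13.5 kcal/mol; computed: 13.4 kcal/mol; the gap, 0.1 kcal/mol, lies inside the margin.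

How often such an estimate holds was counted on some computed cases of the class; for further cases it may hold less often.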